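`O=[C:6]([N:5]=[N+:1]=[N-:8])[CH2:4]COc1ccccc1>>[N:8]#[N:1].O=[C:6]=[N:5][CH2:4]COc1ccccc1`

`O=[C:6]([N:5]=[N+:1]=[N-:8])[CH2:4]CC(F)F>>[N:8]#[N:1].O=[C:6]=[N:5][CH2:4]CC(F)F`

As drawn, from left to right, either reaction is a Curtius rearrangement.

One swap separates the two drawings: the phenoxy member has a phenoxy group where the difluoromethyl member has a difluoromethyl group. Everything else is shared. Each molecule is an acyl azide: the carbonyl carbon C6 holds the oxygen, the azide chain N5, N1, N8 and the methylene carbon C4. C4 is bonded to a second methylene carbon, unlabelled, and that carbon holds the changed group. In the phenoxy member it is bonded to an oxygen that carries a benzene ring; in the difluoromethyl member it is bonded to a carbon with two fluorines and one hydrogen. The group therefore sits on neither reacting atom: it stands on the carbon next to C4.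

Both reactions change the same bonds. C4-C6 breaks and C4-N5 forms, so C4 moves from carbon to nitrogen. N5-N1 breaks as well, C6-N5 rises to a double bond, and N1-N8 rises to a triple bond. Each reaction gives two products: dinitrogen, made of N1 and N8, and an isocyanate, in which C6 is doubly bonded to the oxygen and to N5, and N5 holds the two-carbon chain with the changed group at its end.

For either member a barrier is the height above the reactant at its lowest located minimum; both levels use one set of geometries, optimised at B3LYP-D3(BJ)/def2-SVP; the kind of energy and the medium stay the same throughout: electronic energy, in the gas phase; gaps of 1.0 kcal/mol or less are left uncalled.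

The phenoxy member comes to a barrier of 35.6 kcal/mol at B3LYP-D3(BJ)/def2-SVP, the difluoromethyl member to one of 37.3 kcal/mol; the gap is 1.7 kcal/mol, and the lower barrier is the phenoxy member's.

At ωB97M-V/def2-TZVP the calculation gives 27.1 kcal/mol for the phenoxy member and 28.4 kcal/mol for the difluoromethyl member, a gap of 1.3 kcal/mol with the phenoxy member as the lower.

The phenoxy member's barrier moves by -8.5 kcal/mol from B3LYP-D3(BJ)/def2-SVP to ωB97M-V/def2-TZVP, the difluoromethyl member's by -8.9 kcal/mol; the gap, the difluoromethyl member's barrier less the phenoxy member's, goes from +1.7 kcal/mol to +1.3 kcal/mol: a move of 0.4 kcal/mol.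

Across 238 counted pairs of 183 reactions in this class, a single barrier moves by a median of 8.3 kcal/mol, the gap of a pair by a median of 0.2 kcal/mol, signs left aside; eight of ten gaps stay within 0.9 kcal/mol; of the 100 pairs whose gap is called at B3LYP-D3(BJ)/def2-SVP, the order at ωB97M-V/def2-TZVP is the same in 73, the reverse in none and too close to call in 27; the class's count takes in this pair too.

For a further pair of this class, the gap at ωB97M-V/def2-TZVP is estimated as the gap at B3LYP-D3(BJ)/def2-SVP, plus or minus 0.9 kcal/mol in eight cases of ten; against a gap's 0.2 kcal/mol, a barrier's own median move is 8.3 kcal/mol: twice as much or more; what is counted is what the change of level does to a pair's gap, not the error of either level.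

With 0.4 kcal/mol, the move of this pair's gap lies within the allowance of 0.9 kcal/mol; and the order stands: the lower barrier is the phenoxy member's at B3LYP-D3(BJ)/def2-SVP and at ωB97M-V/def2-TZVP.

How often such an estimate holds was counted on some computed cases of the class; for further cases it may hold less often.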